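Name the bonds that have to be made and broken in `O/[CH:6]=[CH:9]/[C:1](=[O:8])[OH:2]>>O[CH:6]([OH:2])[CH:9]=[C:1]=[O:8]`, and describe the step from its structures. C6-O2 has to be made and C1-O2 has to be broken. The bonds that change in this step: a carbon-oxygen bond forms, a carbon-oxygen bond breaks, a carbon-carbon single bond becomes a double bond and a carbon-carbon double bond becomes a single bond; the members of its class, steps that start from one molecule, drawn from two public data sets and recomputed here, share this pattern. For the class it counts which bonds change and which of them share an atom, nothing else in the molecule; no member has more than 10 non-hydrogen atoms.

The reactant is one open-chain molecule, a carboxylic acid whose carboxyl carbon stands on a carbon-carbon double bond. C1 is that carboxyl carbon: it bears O8 as its carbonyl oxygen, O2 as its hydroxyl oxygen, and C9. C9 bears one hydrogen and is doubly bonded to C6. C6 bears one hydrogen and a hydroxyl group, whose oxygen carries no label. O2 and C6 are not bonded in the reactant: the chain that connects them runs through C1 and C9. In the same step C6-C9 drops to a single bond and C1-C9 rises to a double bond. At the saddle point C6, C9, C1 and O2 form a four-membered ring, and O8 lies outside it. The product is a ketene: C1 now bears C9 and O8 by two cumulated double bonds, and C6 is a saturated carbon bearing two hydroxyl groups, one hydrogen and C9.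

Measured from the minimum at the reactant end of the path, the two barriers share one level, B3LYP-D3(BJ)/def2-SVP in the gas phase, which also gave geometries and harmonic frequencies; in this class one molecule passes through the saddle point. Zero-point energy is what a molecule's vibrations keep at absolute zero; a barrier takes in its change from starting point to saddle point. With zero-point energy the barrier of this step reads 55.3 kcal/mol, in electronic energy 57.0 kcal/mol: they differ by the correction, -1.7 kcal/mol. Four in five of 284 counted steps of the class show a correction from -3.2 kcal/mol to -1.6 kcal/mol, median -2.5 kcal/mol; this step's correction lies inside that range. For a further step of the class: its electronic barrier less 2.5 kcal/mol, margin 0.9 kcal/mol: enough in at least four of five counted steps. For this step the median correction gives 54.5 kcal/mol, the computed barrier 55.3 kcal/mol: a gap of 0.8 kcal/mol, inside the margin.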